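`C1CCC([CH2:2]/[CH:1]=[CH:4]\[CH:9]=[CH:6]/[CH:7]=[CH2:8])C1>>C1CCC(/[CH:2]=[CH:1]/[CH:4]=[CH:9]\[CH:6]=[CH:7]/[CH3:8])C1`

`NC(=O)[CH2:2]/[CH:1]=[CH:4]\[CH:9]=[CH:6]/[CH:7]=[CH2:8]>>NC(=O)/[CH:2]=[CH:1]/[CH:4]=[CH:9]\[CH:6]=[CH:7]/[CH3:8]`

Read from left to right, both reactions drawn here are of one class: each is a [1,7]-sigmatropic hydrogen shift.

The single change between the two structures is the group on C2: the cyclopentyl member carries a cyclopentyl ring there, the carbamoyl member a carbamoyl group, bonded through its carbonyl carbon. Each reactant is an open chain with three conjugated double bonds, C1-C4, C9-C6 and C7-C8, and a methylene end at C8. At the other end of that triene lies C2, a saturated carbon that bears two hydrogens, H2 among them, and the varied group. In both reactions the bond H2-C8 forms and the bond H2-C2 breaks, and H2 passes from one end of the chain to the other. Along the chain the double bonds change places: C2-C1, C4-C9 and C6-C7 each rise to a double bond, while C1-C4, C9-C6 and C7-C8 each drop to a single bond. The varied group stands directly on a reacting atom, C2, which loses a bond to hydrogen and gains a double bond to C1. Each product is again a triene, now with a methyl group at C8, and with C2 as a vinylic carbon that keeps the varied group and one hydrogen.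

Each structure is optimised at B3LYP-D3(BJ)/def2-SVP, and the harmonic frequencies are computed on it at the same level; the numbers compared are barriers at B3LYP-D3(BJ)/def2-SVP in the gas phase; no lower barrier is named where the two lie within 1.0 kcal/mol; the zero of both barriers is the reactant at its lowest located minimum; to get the zero-point-corrected energy, the harmonic vibrations' zero-point energy is added to the electronic energy.

In electronic energy the barrier is 20.6 kcal/mol for the cyclopentyl member and 18.9 kcal/mol for the carbamoyl member, a gap of 1.7 kcal/mol with the carbamoyl member as the lower.

For the cyclopentyl member the barrier in the zero-point-corrected energy is 17.9 kcal/mol, for the carbamoyl member it is 16.1 kcal/mol; between the two lies a gap of 1.8 kcal/mol, the carbamoyl member being the lower.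

From electronic energy to the zero-point-corrected energy the cyclopentyl member's barrier moves by -2.7 kcal/mol and the carbamoyl member's by -2.8 kcal/mol; the gap, the carbamoyl member's barrier less the cyclopentyl member's, goes from -1.7 kcal/mol to -1.8 kcal/mol: a move of 0.1 kcal/mol.

Across 164 counted pairs of 66 reactions in this class, a single barrier moves by a median of 2.6 kcal/mol, the gap of a pair by a median of 0.1 kcal/mol, signs left aside; eight of ten gaps stay within 0.2 kcal/mol; the order that is called in electronic energy, in 102 pairs, stands in the zero-point-corrected energy in 97, is turned round in none and is too close to call in 5; this pair is among those counted.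

Turning to a further pair of the class, take the gap in electronic energy as the estimate of the gap in the zero-point-corrected energy, usually to within 0.2 kcal/mol; against a gap's 0.1 kcal/mol, a barrier's own median move is 2.6 kcal/mol: twice as much or more; none of these numbers says how accurate the harmonic treatment is.

The gap of this pair moves by 0.1 kcal/mol, which lies within the 0.2 kcal/mol that covers eight cases of ten; the order of the two holds, with the carbamoyl member the lower in electronic energy as in the zero-point-corrected energy.

How often such an estimate holds was counted on some computed cases of the class; for further cases it may hold less often.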